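`CC[C:7](=O)[NH:9][CH3:2]`

The drawn amide carries an ethyl group and a carbonyl oxygen on C7 and a methyl group on its nitrogen N9, with C2 as the methyl carbon and H2 as one of the three hydrogens on C2. N9 also bears a hydrogen of its own. The step as drawn is `CC[C:7](=O)[NH:9][CH3:2]>>CC[CH:7]=O.[NH:9]=[CH2:2]`. A carbon-hydrogen bond forms, a carbon-hydrogen bond breaks, a carbon-nitrogen bond breaks and a carbon-nitrogen single bond becomes a double bond: this pattern the step shares with the other members of its class, steps that start from one molecule, all from two public data sets, all recomputed at one level. Of a structure only the changing bonds, and which of them have an atom in common, decide on membership; 10 non-hydrogen atoms is the largest member's size. The starting molecule is a secondary amide, and none of the three species as drawn carries a formal charge. In the amide, N9 stands between C7 and C2, and H2 lies two bonds away from N9 on the C2 side. Four bonds change in this step. The C7-N9 bond, the amide link, breaks, and the molecule comes apart there. The C2-H2 bond breaks as well, and the C7-H2 bond forms, which places H2 on the carbonyl carbon at the other side of N9. The N9-C2 bond, drawn single in the amide, rises to a double bond. At the saddle point the reacting atoms C7, N9, C2 and H2 form a ring of four atoms. New in the products are the aldehyde hydrogen on C7 of propanal, `CCC=O`, and the carbon-nitrogen double bond of methanimine, `[CH2:2]=[NH:9]`, where C2 is a methylene end and N9 bears one hydrogen. Both barriers count from the minimum at the reactant end of the path, at B3LYP-D3(BJ)/def2-SVP, with geometries and harmonic frequencies of that level, as an ideal gas at 298.15 K and 1 atm; in this class one molecule passes through the saddle point. A Gibbs free energy of activation adds to the electronic barrier the changes in zero-point energy, thermal enthalpy and, times minus the temperature, entropy. This step's barrier goes from 93.8 kcal/mol in electronic energy to 91.1 kcal/mol in free energy: by -2.7 kcal/mol. Counted over 83 of the class's steps, the correction has a median of -3.5 kcal/mol; the middle four fifths reach from -5.1 kcal/mol to -2.4 kcal/mol; the step told here lies inside that range. On a further step of the class take 3.5 kcal/mol off the electronic barrier and keep a margin of 1.6 kcal/mol: that held in at least four of five counted steps. Checked on this step itself: 90.3 kcal/mol from the rule, 91.1 kcal/mol from the calculation, a distance of 0.8 kcal/mol, inside the margin.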